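One structure, `C/[CH:1]=[CH:8]/[CH2:7][CH2:3]/[CH:6]=[CH:4]/CO`, starts both paths, and the bonds that change are the same on each. Read along the chain, the six reacting atoms run C1, C8, C7, C3, C6, C4, with a double bond at each end and C7-C3 in the middle. C1 carries the methyl group and C4 the hydroxymethyl group. C1-C4 forms and C7-C3 breaks; C8-C7 rises to a double bond and C3-C6 rises to a double bond, while C1-C8 drops to a single bond and C6-C4 drops to a single bond. What differs is the name of the six-membered ring of reacting atoms at the transition state: one path goes through a boat and ends at `C=C[C@@H](C)[C@H](C=C)CO`, the other goes through a chair and ends at `C=C[C@H](CO)[C@@H](C)C=C`.

The drawn structures settle which bonds change and nothing beyond that. What has to be known next? Two measures are needed at each saddle point, distance and bond order, and by bond order is meant the Wiberg bond order in the IAO basis, at B3LYP-D3(BJ)/def2-SVP. After those come two further questions: how high does each barrier stand, and does anything in the geometry go along with it?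

Take the boat. How do its two reacting distances stand against each other? C1-C4 at the boat transition state, 2.29 Å, and C7-C3, 2.31 Å, are about the same. A distance alone leaves a question open: what share of each bond's change has happened there? C1-C4 has covered 39% of the way to its product bond order at the boat transition state, and C7-C3 has covered 66% of the way to its product bond order. Which of the two bonds has come further on this path? C7-C3 is further along than C1-C4 at the boat transition state.

The chair has to answer the same questions. Its optimised structure gives the first answer: C7-C3 at the chair transition state, 2.15 Å, is longer than C1-C4, 2.11 Å. In bond order, C1-C4 has covered 47% of the way to its product bond order at the chair transition state, and C7-C3 has covered 58% of the way to its product bond order. Where along the path do these two saddle points stand? The transition state is central in both paths.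

Now the heights, and first the terms on which they are counted: the level is ωB97M-V/def2-TZVP//B3LYP-D3(BJ)/def2-SVP in the gas phase and the energies are given in electronic energy, unless something else is named; a barrier is counted from the reactant at its lowest located minimum. How high does each saddle point stand above the shared reactant? Going from the chair path to the boat path raises the barrier in electronic energy above the reactant at its lowest located minimum at ωB97M-V/def2-TZVP//B3LYP-D3(BJ)/def2-SVP in the gas phase by 10.2 kcal/mol, from 39.9 kcal/mol to 50.1 kcal/mol. On that gap, the chair path is favoured over the boat path, of the paths computed.

A sceptic checks the two ends of the reaction as well. Do the two products lie at different energies relative to the reactant? The reaction energy in electronic energy between the separate, relaxed molecules of the two sides at ωB97M-V/def2-TZVP//B3LYP-D3(BJ)/def2-SVP in the gas phase on the chair path, 1.6 kcal/mol, and that on the boat path, 2.1 kcal/mol, are about the same. A second pair of barriers comes from the method used for the geometries: the barrier in electronic energy above the reactant at its lowest located minimum at B3LYP-D3(BJ)/def2-SVP in the gas phase on the boat path, 42.2 kcal/mol, is higher than that on the chair path, 34.8 kcal/mol.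

Then the two saddle points, side by side. How does the forming bond compare? C1-C4 at the chair transition state, 2.11 Å, is shorter than that bond at the boat transition state, 2.29 Å, and the share of its change in bond order that C1-C4 has made at the boat transition state, 39%, is smaller than that at the chair transition state, 47%. How does the breaking bond compare? C7-C3 at the chair transition state, 2.15 Å, is shorter than that bond at the boat transition state, 2.31 Å, and the share of its change in bond order that C7-C3 has made at the boat transition state, 66%, is larger than that at the chair transition state, 58%.

Does the barrier go along with the C7-C3 distance at the transition state?

In this pair the lower barrier in electronic energy above the reactant at its lowest located minimum at ωB97M-V/def2-TZVP//B3LYP-D3(BJ)/def2-SVP in the gas phase goes with the shorter C7-C3 distance at the transition state.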